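Both paths start from one molecule, `C=C/C=C\CO[Si](C)(C)C`, and in both the same atoms take part. With labels the starting structure is `C[Si](C)(C)O[CH2:1]/[CH:3]=[CH:6]\[CH:8]=[CH2:4]`. C1 carries the silyloxy oxygen and two hydrogens, one of them H1. From C1 a chain of five carbons runs through C3, C6 and C8 to the methylene end, C4, and the C3-C6 double bond is drawn cis, with C1 and C8 on one side. H1 moves from one end of this chain to the other: H1-C1 breaks and H1-C4 forms. C1-C3 rises to a double bond and C6-C8 rises to a double bond, while C3-C6 drops to a single bond and C8-C4 drops to a single bond. The whole change reads `C[Si](C)(C)O[CH2:1]/[CH:3]=[CH:6]\[CH:8]=[CH2:4]>>C[Si](C)(C)O/[CH:1]=[CH:3]/[CH:6]=[CH:8]\[CH3:4]`.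

Where, then, do the paths part? The list of bonds that change is the same for both, and the fork lies in the shape of the product. The EZ-alkenes path ends at `[CH3:4]/[CH:8]=[CH:6]\[CH:3]=[CH:1]\O[Si](C)(C)C`, with the oxygen and C6 trans across C1-C3. The ZZ-alkenes path ends at `[CH3:4]/[CH:8]=[CH:6]\[CH:3]=[CH:1]/O[Si](C)(C)C`, with the two cis across that bond. At C6-C8 both products have C3 and the new methyl group cis. Two questions stay open. How far have the two bonds to H1 come at each transition state? And how high is each barrier?

Take the EZ-alkenes path. Four of the changing bonds only shift in order, and the question here stays with the two that H1 joins. H1-C4 at the EZ-alkenes transition state, 1.44 Å, and H1-C1, 1.42 Å, are about the same. For what comes next, bond orders are Wiberg bond orders in the IAO basis, at B3LYP-D3(BJ)/def2-SVP. Measured that way, how far has each of the two come? H1-C1 and H1-C4 are about equally far along at the EZ-alkenes transition state.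

The ZZ-alkenes path now meets the same two questions at its own transition state. H1-C4 at the ZZ-alkenes transition state, 1.44 Å, and H1-C1, 1.43 Å, are about the same. As for progress, at the ZZ-alkenes transition state, H1-C1 and H1-C4 are about equally far along. Set side by side, the two paths are about the same in the H1-C4 distance, the H1-C1 distance, the mean share of their change in bond order that the two forming and breaking bonds have made and the synchronicity, all at the transition state. And where does each saddle point stand between reactant and product? The transition state is central in both paths.

What remains is the height of each barrier. What follows is electronic energy at ωB97M-V/def2-TZVP on geometries from B3LYP-D3(BJ)/def2-SVP in the gas phase wherever nothing else is named, with each barrier counted from the reactant at its lowest located minimum. For this fork the calculation finds that going from the ZZ-alkenes path to the EZ-alkenes path lowers the barrier in electronic energy above the reactant at its lowest located minimum at ωB97M-V/def2-TZVP//B3LYP-D3(BJ)/def2-SVP in the gas phase by 3.7 kcal/mol, from 36.8 kcal/mol to 33.1 kcal/mol. Of the fork as a whole, the EZ-alkenes path is favoured over the ZZ-alkenes path, of the paths computed.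

What of the other end of each path, the energy between reactant and product? The reaction energy in electronic energy between the separate, relaxed molecules of the two sides at ωB97M-V/def2-TZVP//B3LYP-D3(BJ)/def2-SVP in the gas phase on the ZZ-alkenes path, -7.5 kcal/mol, and that on the EZ-alkenes path, -7.2 kcal/mol, are about the same.

And the barriers from the method that built the geometries? The barrier in electronic energy above the reactant at its lowest located minimum at B3LYP-D3(BJ)/def2-SVP in the gas phase on the EZ-alkenes path, 28.3 kcal/mol, is lower than that on the ZZ-alkenes path, 31.5 kcal/mol.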